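`O=[c:2]1[o:9][n:6][c:3](-[c:7]2ccccc2Cl)[o:1]1>>O=[C:2]=[O:9].Clc1cccc[c:7]1[N:6]=[C:3]=[O:1]`

`O=[c:2]1[o:9][n:6][c:3](-[c:7]2ccccn2)[o:1]1>>O=[C:2]=[O:9].c1cc[c:7]([N:6]=[C:3]=[O:1])nc1`

As drawn, from left to right, either reaction is a loss of carbon dioxide from a dioxazolone to an isocyanate (the Lossen type).

The single change between the two structures is the group on C3. The 2-chlorophenyl member carries a benzene ring with chlorine on a ring carbon next to C7; the 2-pyridyl member carries a pyridine ring whose nitrogen stands next to C7. In both, C7 is the ring atom bonded to C3. Each reactant is a dioxazolone, a five-membered ring of two carbons, two oxygens and one nitrogen. Round the ring the atoms run C2, O9, N6, C3, O1, and C2 also carries a carbonyl oxygen outside the ring.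

The bond changes are the same in both members. One bond forms, C7-N6, and three break: C7-C3, N6-O9 and C2-O1. C3-O1 rises to a double bond, and O9-C2 rises to a double bond. The varied group therefore sits on C3, an atom that loses a bond, and is attached through C7, an atom that both gains and loses one. The ring atom that differs is bonded to C7, and none of its own bonds changes. Each reaction gives two molecules: carbon dioxide, built from C2, O9 and the carbonyl oxygen, and an isocyanate with N6 double-bonded to C3, C3 double-bonded to O1, and N6 bonded to C7.

A gap is called only where it is larger than 1.0 kcal/mol; each structure is optimised at B3LYP-D3(BJ)/def2-SVP, and the harmonic frequencies are computed on it at the same level; the level and the medium stay the same throughout: B3LYP-D3(BJ)/def2-SVP, in the gas phase; the two barriers have the same kind of zero: the reactant at its lowest located minimum; a zero-point-corrected energy holds the electronic energy and the zero-point energy of the harmonic vibrations.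

The 2-chlorophenyl member comes to a barrier of 39.2 kcal/mol in electronic energy, the 2-pyridyl member to one of 41.5 kcal/mol: the 2-chlorophenyl member has the lower barrier, by 2.3 kcal/mol.

In the zero-point-corrected energy one finds a barrier of 36.0 kcal/mol for the 2-chlorophenyl member and of 38.2 kcal/mol for the 2-pyridyl member; the gap is 2.2 kcal/mol, and the lower barrier is the 2-chlorophenyl member's.

The barriers move by -3.2 kcal/mol for the 2-chlorophenyl member and by -3.3 kcal/mol for the 2-pyridyl member between electronic energy and the zero-point-corrected energy: the gap (the 2-pyridyl member's barrier less the 2-chlorophenyl member's) goes from +2.3 kcal/mol to +2.2 kcal/mol and so moves by 0.1 kcal/mol.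

With 269 pairs of 190 reactions of this class counted, 3.2 kcal/mol is the median size of a barrier's move and 0.1 kcal/mol that of a gap's; eight of ten gaps move by 0.1 kcal/mol or less; 63 of the pairs have a gap that is called in electronic energy: in the zero-point-corrected energy the order is kept in 55 of these, turned round in none and too close to call in 8; the count takes in this pair too.

Turning to a further pair of the class, what the gap is in electronic energy serves as the estimate in the zero-point-corrected energy, and eight of ten stay within 0.1 kcal/mol of that; the barriers themselves move at least twice as far: 3.2 kcal/mol in the median against 0.1 kcal/mol; these numbers are on the change of the kind of energy alone, not on how true the harmonic treatment is.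

With 0.1 kcal/mol, the move of this pair's gap lies within the allowance of 0.1 kcal/mol; the pair's order holds: the 2-chlorophenyl member has the lower barrier in electronic energy and in the zero-point-corrected energy.

How often such an estimate holds was counted on some computed cases of the class; for further cases it may hold less often.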